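`CC(=O)[N-:6]/[N+:5](C)=[N:9]/C.C/[CH:8]=[CH:1]/CC#N>>CC(=O)[N:6]1[N:5](C)[N:9](C)[C@H:1](CC#N)[C@H:8]1C`

`C/[N:9]=[N+:5](\C)[N-:6]C(=O)C(F)(F)F.C/[CH:8]=[CH:1]/CC#N>>C[N:9]1[N:5](C)[N:6](C(=O)C(F)(F)F)[C@@H:8](C)[C@@H:1]1CC#N`

The pair shown is made of two reactions of a single class: from left to right as drawn, a 1,3-dipolar cycloaddition of an azimine to an alkene each time.

One change between the two structures: the group on N6 is acetyl in the acetyl member and trifluoroacetyl in the trifluoroacetyl member, with three fluorines on the outer carbon of that group where the acetyl member has three hydrogens. The rest of this note goes for both members. Left-hand side, two molecules. First the azimine, an open chain of three nitrogens, N6, N5 and N9, with N6 formally negative, N5 formally positive and a double bond between N5 and N9; N5 and N9 each carry a methyl group. Second the alkene, the same molecule in both members: a double bond between C8 and C1, with a methyl group on C8 and a cyanomethyl group on C1. Right-hand side, a single molecule: a saturated five-membered ring of three nitrogens and two carbons. On the bonds: N9-C1 and N6-C8 are new, and they close the ring. N9-N5 drops to a single bond, C1-C8 drops to a single bond, and the formal charges on N6 and N5 are gone. Position of the group: on the left its carbonyl carbon is bonded straight to N6, the end of the chain; on the right it is bonded to the same N6, now a ring atom bonded to C8. The group stands on an atom whose bonds change. The three fluorines stand further off, on the carbon beyond the carbonyl carbon.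

Lower means more negative or less positive, and a lower member is named only where the two differ by more than 1.0 kcal/mol; neither the kind of energy nor the level changes: each number is an electronic reaction energy at B3LYP-D3(BJ)/def2-SVP; one definition serves both members: right-hand side less left-hand side, taken between the separate, relaxed molecules of the two sides; structures are not part of the comparison: reactants and products are the gas-phase ones in both media.

Taken in the gas phase, the reaction energy is -48.0 kcal/mol in the acetyl member's case and -45.8 kcal/mol in the trifluoroacetyl member's; the difference comes to 2.2 kcal/mol, and the lower value belongs to the acetyl member.

The acetyl member's reaction energy in a conductor-like polarizable continuum model of acetonitrile amounts to -43.4 kcal/mol, the trifluoroacetyl member's to -39.8 kcal/mol: the acetyl member is lower in reaction energy by 3.6 kcal/mol.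

The difference, the trifluoroacetyl member's reaction energy less the acetyl member's, is itself a reaction energy: that of a formal exchange, the trifluoroacetyl member's reaction run forwards and the acetyl member's run backwards.

Between the gas phase and the conductor-like model of acetonitrile the shifts in reaction energy are +4.6 kcal/mol for the acetyl member, +6.0 kcal/mol for the trifluoroacetyl member; the difference between the two changes by 1.4 kcal/mol, from +2.2 kcal/mol to +3.6 kcal/mol.

From 214 reactions of this class 289 pairs were formed and counted: a pair's difference changes by a median of 1.0 kcal/mol, against 6.1 kcal/mol for a reaction energy alone, both as sizes; in eight pairs out of ten the change is 1.7 kcal/mol or less; a lower member is named in the gas phase in 224 pairs; in the conductor-like model of acetonitrile that member stays lower in 193, gives way in 1, and the call is too close in 30; that count includes this pair.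

In the case of one more pair from this class, take the difference as it stands in the gas phase and use that value in the conductor-like model of acetonitrile: eight pairs out of ten stay within 1.7 kcal/mol; the lower member stays the lower in 193 of 224 pairs that can be ranked; single reaction energies are shifted at least twice as much, 6.1 kcal/mol against 1.0 kcal/mol in the median; the accuracy of the continuum model is not what these counts test.

This pair: a change of 1.4 kcal/mol in the difference, within the 1.7 kcal/mol that covers eight pairs in ten; in the gas phase as in the conductor-like model of acetonitrile, the lower reaction energy belongs to the acetyl member.

How often such an estimate holds was counted on some computed cases of the class; for further cases it may hold less often.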